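`C/[N:4]=[N+:9](\C)[N-:7]C(=O)C(F)(F)F.c1cc([C:8]#[CH:2])co1`

At the reacting atoms of this step stand a methyl group on N4, another methyl group on N9, a trifluoroacetyl group on N7, a furan ring on C8 and a hydrogen on C2: `C/[N:4]=[N+:9](\C)[N-:7]C(=O)C(F)(F)F.c1cc([C:8]#[CH:2])co1>>C[N:4]1[N:9](C)[N:7](C(=O)C(F)(F)F)[CH:2]=[C:8]1c1ccoc1`.

The step drawn here, read from left to right, is a 1,3-dipolar cycloaddition of an azimine to an alkyne.

What is `C/[N:4]=[N+:9](\C)[N-:7]C(=O)C(F)(F)F`? It is the azimine, an open chain of three nitrogens in the order N4, N9, N7. N4 is doubly bonded to N9, and N9 carries the formal positive charge. N7 carries the formal negative charge. The carbonyl carbon of its trifluoroacetyl group stands directly on N7, and the three fluorines are on the neighbouring carbon.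

What is `[CH:2]#[C:8]c1ccoc1`? It is the alkyne, with C8-C2 as its triple bond. C2 is the terminal carbon and C8 the internal one. The furan ring is attached to C8 through a ring carbon that has no bond to the ring oxygen.

Which bonds are new on the product side? Two bonds form: N4-C8 and N7-C2. N4 binds the alkyne carbon that carries the furan ring, and N7 binds the alkyne carbon that carries the hydrogen.

Which bonds are gone? As drawn, no link between two atoms is lost altogether. N4-N9 drops to a single bond. C8-C2 is drawn as a double bond on the product side.

What is the product, `C[N:4]1[C:8](c2ccoc2)=[CH:2][N:7](C(=O)C(F)(F)F)[N:9]1C`? It is a five-membered ring closed from N4, N9, N7, C2 and C8, with three neighbouring nitrogens and two carbons. As drawn, it carries no formal charges.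

Both levels are run on one set of geometries, from B3LYP-D3(BJ)/def2-SVP; a reaction energy is the difference between the separate, relaxed molecules of the two sides; all energies are electronic energies in the gas phase.

At B3LYP-D3(BJ)/def2-SVP this step's reaction energy is -65.1 kcal/mol; at B3LYP-D3(BJ)/def2-TZVP it is -55.1 kcal/mol, a shift of +10.0 kcal/mol.

Within the class, over 413 counted steps, the shift has a median of +9.5 kcal/mol, eight of ten from +7.8 kcal/mol to +11.4 kcal/mol; this step, one of those counted, lies inside that span.

As to a further step of the class, add 9.5 kcal/mol to its reaction energy at B3LYP-D3(BJ)/def2-SVP to estimate the one at B3LYP-D3(BJ)/def2-TZVP, give or take 1.9 kcal/mol (how far the span above reaches from its median); the margin is on the shift between the two levels alone, not on how accurate either level is.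

Applied to this step, the rule turns -65.1 kcal/mol into -55.6 kcal/mol (plus 9.5 kcal/mol); at B3LYP-D3(BJ)/def2-TZVP the calculation gives -55.1 kcal/mol; 0.5 kcal/mol apart, inside the margin.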